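`C=C/[CH:4]=[CH:9]\[CH:8]=[CH:5]/[CH2:6]C(F)F>>C=C[CH2:4]/[CH:9]=[CH:8]\[CH:5]=[CH:6]\C(F)F`

`C=C/[CH:4]=[CH:9]\[CH:8]=[CH:5]/[CH2:6]c1ccc(F)cc1>>C=C[CH2:4]/[CH:9]=[CH:8]\[CH:5]=[CH:6]\c1ccc(F)cc1`

The two reactions shown share their class: either one, taken from left to right as drawn, is a [1,5]-sigmatropic hydrogen shift.

Both reactions share one open chain: a vinyl group on C4, then C9, C8 and C5 in a row, and C6 at the other end. The difluoromethyl member has on its left-hand side a triene whose saturated end carbon, C6, bears H6 and a difluoromethyl group; on its right-hand side stands an isomer of that triene, in which C4 is the saturated carbon, bearing H6 between the vinyl group and a diene that ends at C6. The 4-fluorophenyl member has the same two sides with a 4-fluorophenyl group in place of the difluoromethyl group. In each reaction the right-hand side has the new bond H6-C4, and H6-C6 is gone. C5-C6 and C8-C9 rise to double bonds, and C5-C8 and C4-C9 drop to single bonds. The changed group stands on C6 on both sides, directly on an atom whose bonds change: on the left-hand side beside H6, on the right-hand side on a double-bonded carbon of the diene. In the 4-fluorophenyl member a ring carbon is attached to C6, with the fluorine para to it.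

The structures of reactants and products were optimised once, at B3LYP-D3(BJ)/def2-SVP, and their harmonic frequencies come from that level too; either member's reaction energy is a difference between the reactant and the product, each at its lowest located minimum: right-hand side less left-hand side; the four reaction energies are computed at B3LYP-D3(BJ)/def2-SVP for the gas phase; lower means further towards the negative; at 1.0 kcal/mol or less apart, two reaction energies are too close to call; a molecule's zero-point-corrected energy takes in, beside the electronic energy, the energy that its harmonic vibrations keep at absolute zero.

The reaction energies in electronic energy are 7.6 kcal/mol (the difluoromethyl member) and 0.8 kcal/mol (the 4-fluorophenyl member): a difference of 6.8 kcal/mol, and the 4-fluorophenyl member lies lower.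

The difluoromethyl member's reaction energy in the zero-point-corrected energy amounts to 7.1 kcal/mol, the 4-fluorophenyl member's to 0.5 kcal/mol; the two differ by 6.6 kcal/mol, with the 4-fluorophenyl member the lower.

The difference, the 4-fluorophenyl member's reaction energy less the difluoromethyl member's, is what a formal exchange would cost or give: the 4-fluorophenyl member's reaction forwards together with the difluoromethyl member's backwards.

On going from electronic energy to the zero-point-corrected energy the reaction energy of the difluoromethyl member shifts by -0.5 kcal/mol, the one of the 4-fluorophenyl member by -0.3 kcal/mol; the difference reads -6.8 kcal/mol in electronic energy and -6.6 kcal/mol in the zero-point-corrected energy and so changes by 0.2 kcal/mol.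

For this class the count runs over 146 pairs, which draw on 105 reactions: this change of the kind of energy shifts a reaction energy by 0.2 kcal/mol and the difference within a pair by 0.1 kcal/mol, median sizes; in eight pairs out of ten the difference changes by at most 0.2 kcal/mol; 81 pairs can be ranked in electronic energy, and in the zero-point-corrected energy the ranking is unchanged in 74, reversed in none and lost, as too close, in 7; this pair is part of that count.

For one more pair from the class, carry the difference in electronic energy over unchanged; eight times out of ten the difference in the zero-point-corrected energy lies within 0.2 kcal/mol of that; the lower member stays the lower in 74 of 81 pairs that can be ranked; the 0.1 kcal/mol of a difference compares with 0.2 kcal/mol for a reaction energy on its own: at least double; agreement between the two settings is counted; the accuracy of the harmonic treatment is a separate matter.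

In this pair the difference changes by 0.2 kcal/mol, within the rule's 0.2 kcal/mol; the ranking is the same both times: the 4-fluorophenyl member lies lower in electronic energy and in the zero-point-corrected energy.

How often such an estimate holds was counted on some computed cases of the class; for further cases it may hold less often.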